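`C=[C:2]=[N:8][C:1](=C)[C:4](C)(C)[CH3:9]`

Bonds to track: C2-H9 forms, C9-H9 breaks, C4-C1 breaks. That is the whole skeleton change, read straight off `C=[C:2]=[N:8][C:1](=C)[C:4](C)(C)[CH3:9]>>C[C:4](C)=[CH2:9].C=[CH:2][N:8]=[C:1]=C`.

The starting material `C=[C:2]=[N:8][C:1](=C)[C:4](C)(C)[CH3:9]` carries a tert-butyl group on C1; C4 is its quaternary carbon and C9 is one of its methyl carbons, holding H9. On the other side of C1 sits N8, and N8 is doubly bonded to C2. The hydrogen H9 travels from C9 to C2, and the tert-butyl group leaves C1 as `[CH2:9]=[C:4](C)C`. In the drawings C4-C9 rises to a double bond, N8-C1 rises to a double bond, and C2-N8 drops to a single bond. What remains is `C=[C:1]=[N:8][CH:2]=C`. Walking round the reacting atoms gives C2, N8, C1, C4, C9, H9, and at the saddle point these make a ring of six atoms.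

Note to self on how the numbers were obtained: the saddle point and the minima on both sides were optimised at B3LYP-D3(BJ)/def2-SVP, and every other level is a single point on those structures.

Questions to keep open. How high is the barrier for this fragmentation at the geometry's own level? What do the other two levels give for it, and for the reaction energy?

Convention for everything below: barriers are counted from the minimum at the reactant end of the path; unless something else is named they are given in electronic energy, in the gas phase, at B3LYP-D3(BJ)/def2-SVP.

For the climb to the saddle point the calculation gives a barrier of 58.7 kcal/mol in electronic energy above the minimum at the reactant end of the path at B3LYP-D3(BJ)/def2-SVP in the gas phase. Across the step it comes with a 21.4 kcal/mol reaction energy in electronic energy between the minima at the two ends of the path at B3LYP-D3(BJ)/def2-SVP in the gas phase.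

Next level, single points only. Here the result is a barrier of 67.0 kcal/mol in electronic energy above the minimum at the reactant end of the path at M06-2X/def2-TZVP//B3LYP-D3(BJ)/def2-SVP in the gas phase. As for the shift, in electronic energy in the gas phase, the change from B3LYP-D3(BJ)/def2-SVP to M06-2X/def2-TZVP//B3LYP-D3(BJ)/def2-SVP raises the barrier, counted from the minimum at the reactant end of the path, by 8.3 kcal/mol. The two ends of the path are separated by a 22.7 kcal/mol reaction energy in electronic energy between the minima at the two ends of the path at M06-2X/def2-TZVP//B3LYP-D3(BJ)/def2-SVP in the gas phase.

Third level, same procedure. The computed value is a barrier of 68.5 kcal/mol in electronic energy above the minimum at the reactant end of the path at ωB97M-V/def2-TZVP//B3LYP-D3(BJ)/def2-SVP in the gas phase. The step itself has a 22.9 kcal/mol reaction energy in electronic energy between the minima at the two ends of the path at ωB97M-V/def2-TZVP//B3LYP-D3(BJ)/def2-SVP in the gas phase. Against the geometry's own level, in electronic energy in the gas phase, the change from B3LYP-D3(BJ)/def2-SVP to ωB97M-V/def2-TZVP//B3LYP-D3(BJ)/def2-SVP raises the barrier, counted from the minimum at the reactant end of the path, by 9.8 kcal/mol.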